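Start with the drawing, `C[C:1]#[N+:6][CH2-:9].Clc1cccc([C:4]#[N:2])c1>>C[C:1]1=[N:6][CH2:9][N:2]=[C:4]1c1cccc(Cl)c1`, and ask what stands on each reacting atom. In the left-hand molecule C1 carries a methyl group and is joined to N6, which bears the formal positive charge. N6 is joined in turn to C9, a methylene end with the formal negative charge. In the right-hand molecule C4 carries a benzene ring with a chlorine in the meta position, and C4 is joined to N2 by a triple bond. Two new bonds are needed: C1-C4 forms and C9-N2 forms. On the right of the arrow C4 and N2 are joined by a double bond, and C1-N6 has likewise dropped from a triple to a double bond. The product is a ring of five atoms.

The step drawn here, read from left to right, is a 1,3-dipolar cycloaddition of a nitrile ylide to a nitrile.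

What has to be known before a barrier for this step means anything? First, where the structures came from. The saddle point and the minima on both sides were optimised at B3LYP-D3(BJ)/def2-SVP, and every other level here is a single point on those geometries. That leaves two open questions. How high is the barrier at each level? And how far does each level lie from the geometry's own?

The level is B3LYP-D3(BJ)/def2-SVP in the gas phase and the energies are given in electronic energy, unless something else is named; a barrier is counted from the separated molecules. The calculation gives a barrier in electronic energy above the separated molecules at B3LYP-D3(BJ)/def2-SVP in the gas phase that comes to 4.1 kcal/mol. What comes out when only the basis set changes? On those geometries that change yields a barrier in electronic energy above the separated molecules at B3LYP-D3(BJ)/def2-TZVP//B3LYP-D3(BJ)/def2-SVP in the gas phase that comes to 6.0 kcal/mol. And with another functional on that same basis set? Here the step shows a barrier in electronic energy above the separated molecules at PBE0-D3(BJ)/def2-TZVP//B3LYP-D3(BJ)/def2-SVP in the gas phase that comes to 4.3 kcal/mol. What about a new functional on the basis set of the geometry? That combination brings a barrier in electronic energy above the separated molecules at ωB97X-D/def2-SVP//B3LYP-D3(BJ)/def2-SVP in the gas phase that comes to 5.8 kcal/mol. One level remains, with a functional and a basis set of its own, and it returns a barrier in electronic energy above the separated molecules at M06-2X/6-31G(d)//B3LYP-D3(BJ)/def2-SVP in the gas phase that comes to 4.4 kcal/mol.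

What then of the two ends of the step, the separate molecules and the ring? The step carries a reaction energy in electronic energy between the separate, relaxed molecules of the two sides at B3LYP-D3(BJ)/def2-SVP in the gas phase that comes to -63.3 kcal/mol. Changing the basis set alone brings a reaction energy in electronic energy between the separate, relaxed molecules of the two sides at B3LYP-D3(BJ)/def2-TZVP//B3LYP-D3(BJ)/def2-SVP in the gas phase that comes to -57.3 kcal/mol. The second functional on that basis set gives a reaction energy in electronic energy between the separate, relaxed molecules of the two sides at PBE0-D3(BJ)/def2-TZVP//B3LYP-D3(BJ)/def2-SVP in the gas phase that comes to -69.6 kcal/mol. Next comes a reaction energy in electronic energy between the separate, relaxed molecules of the two sides at ωB97X-D/def2-SVP//B3LYP-D3(BJ)/def2-SVP in the gas phase that comes to -71.1 kcal/mol. The remaining level returns a reaction energy in electronic energy between the separate, relaxed molecules of the two sides at M06-2X/6-31G(d)//B3LYP-D3(BJ)/def2-SVP in the gas phase that comes to -69.5 kcal/mol.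

Back to the saddle point, and to the second question: how far does each single point lie from the level of the geometry? Taking the levels in the same order, set against B3LYP-D3(BJ)/def2-SVP, B3LYP-D3(BJ)/def2-TZVP//B3LYP-D3(BJ)/def2-SVP raises the barrier, counted from the separated molecules, by 1.9 kcal/mol, both in electronic energy in the gas phase. For the second functional on that basis set, set against B3LYP-D3(BJ)/def2-SVP, PBE0-D3(BJ)/def2-TZVP//B3LYP-D3(BJ)/def2-SVP moves the barrier, counted from the separated molecules, by 0.2 kcal/mol, which counts as about the same, both in electronic energy in the gas phase. On the basis set of the geometry, set against B3LYP-D3(BJ)/def2-SVP, ωB97X-D/def2-SVP//B3LYP-D3(BJ)/def2-SVP raises the barrier, counted from the separated molecules, by 1.7 kcal/mol, both in electronic energy in the gas phase. For the remaining level, set against B3LYP-D3(BJ)/def2-SVP, M06-2X/6-31G(d)//B3LYP-D3(BJ)/def2-SVP moves the barrier, counted from the separated molecules, by 0.3 kcal/mol, which counts as about the same, both in electronic energy in the gas phase.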